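The bonds to be made and broken stand in the drawing `Cl[C:8]([CH:1]=[CH2:3])=[CH2:2].Fc1cc(F)cc(C[CH:4]=[O:9])c1>>Fc1cc(F)cc(C[C@H:4]2[CH2:3][CH:1]=[C:8](Cl)[CH2:2][O:9]2)c1`: C3-C4 and C2-O9 form, and no bond breaks outright. C4-O9 drops to a single bond, C3-C1 drops to a single bond, C8-C2 drops to a single bond, and C1-C8 rises to a double bond. The ring of the product holds C4, C3, C1, C8, C2 and O9, six atoms, with the chlorine on C8. As drawn, from left to right, this step is a hetero-Diels-Alder reaction of a diene with a heterodienophile.

What has to be known about the barrier of this step? Where its structures came from, for a start. The saddle point and the minima on both sides were optimised at B3LYP-D3(BJ)/def2-SVP, and at the saddle point the reacting atoms form a ring of six atoms, in an exo shape. Every other level here is a single point on those geometries. Two questions stay open. How high is the barrier at each level, and what is the reaction energy there? What is the shift against the level of the optimisation?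

Energies are given in electronic energy at B3LYP-D3(BJ)/def2-SVP in the gas phase and a barrier is counted from the separated molecules, unless something else is named. In the calculation the step has a 20.0 kcal/mol barrier in electronic energy above the separated molecules at B3LYP-D3(BJ)/def2-SVP in the gas phase. The step ends with a reaction energy that comes to -29.5 kcal/mol in electronic energy between the separate, relaxed molecules of the two sides at B3LYP-D3(BJ)/def2-SVP in the gas phase.

What does another level give on the same geometries? The calculation gives a 24.3 kcal/mol barrier in electronic energy above the separated molecules at M06-2X/6-311+G(d,p)//B3LYP-D3(BJ)/def2-SVP in the gas phase. The reaction, for its part, has a reaction energy that comes to -31.2 kcal/mol in electronic energy between the separate, relaxed molecules of the two sides at M06-2X/6-311+G(d,p)//B3LYP-D3(BJ)/def2-SVP in the gas phase. And the shift? Set against B3LYP-D3(BJ)/def2-SVP, M06-2X/6-311+G(d,p)//B3LYP-D3(BJ)/def2-SVP raises the barrier, counted from the separated molecules, by 4.3 kcal/mol; both barriers are in electronic energy in the gas phase.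

What happens with the same functional and another basis set? Here the step has a 25.9 kcal/mol barrier in electronic energy above the separated molecules at M06-2X/def2-TZVP//B3LYP-D3(BJ)/def2-SVP in the gas phase. Its product side comes with a reaction energy that comes to -30.2 kcal/mol in electronic energy between the separate, relaxed molecules of the two sides at M06-2X/def2-TZVP//B3LYP-D3(BJ)/def2-SVP in the gas phase. Set against B3LYP-D3(BJ)/def2-SVP, M06-2X/def2-TZVP//B3LYP-D3(BJ)/def2-SVP raises the barrier, counted from the separated molecules, by 5.9 kcal/mol; both barriers are in electronic energy in the gas phase.

One more question remains: what does another functional give, with the basis set of the optimisation? On those geometries the step comes out with a 23.4 kcal/mol barrier in electronic energy above the separated molecules at ωB97X-D/def2-SVP//B3LYP-D3(BJ)/def2-SVP in the gas phase. For the reaction there is a reaction energy that comes to -35.1 kcal/mol in electronic energy between the separate, relaxed molecules of the two sides at ωB97X-D/def2-SVP//B3LYP-D3(BJ)/def2-SVP in the gas phase. Set against B3LYP-D3(BJ)/def2-SVP, ωB97X-D/def2-SVP//B3LYP-D3(BJ)/def2-SVP raises the barrier, counted from the separated molecules, by 3.4 kcal/mol; both barriers are in electronic energy in the gas phase.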